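Two bonds have to be made in `C[N+:2](=[CH2:5])[N-:3]C(=O)C(F)(F)F.O=C(C(F)(F)F)[CH:1]=[CH2:4]>>C[N:2]1[CH2:5][C@H:1](C(=O)C(F)(F)F)[CH2:4][N:3]1C(=O)C(F)(F)F`: C5-C1 and N3-C4. Nothing has to be broken outright. C5-N2 drops to a single bond. C1-C4 drops to a single bond.

As drawn, from left to right, this step is a 1,3-dipolar cycloaddition of an azomethine imine to an alkene.

I take the partners one at a time. One partner is `C[N+:2](=[CH2:5])[N-:3]C(=O)C(F)(F)F`. N2 carries a methyl group and the formal positive charge. It is double-bonded to C5, a methylene end. N3 sits next to N2, carries the formal negative charge and bears a trifluoroacetyl group. The other partner is `O=C(C(F)(F)F)[CH:1]=[CH2:4]`. C1 bears a trifluoroacetyl group too, and it is double-bonded to C4, a methylene end as well. So each end of the chain C5, N2, N3 meets one alkene carbon: C5 goes to C1, N3 goes to C4.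

The product `C[N:2]1[CH2:5][C@H:1](C(=O)C(F)(F)F)[CH2:4][N:3]1C(=O)C(F)(F)F` holds a five-membered ring. Its members are N2, C5, C1, C4 and N3, in that order. The two nitrogens stay joined. N2 and N3 lose their formal charges in the product as drawn. C1 keeps its trifluoroacetyl group, N3 keeps its own, and N2 keeps its methyl group. C1 is a stereocentre in the product as drawn.

The transition state I follow is endo, and in it the carbonyl group on C1 is s-cis. Endo here means that the trifluoroacetyl group on C1 points to the side of the dipole's middle atom, N2. S-cis means that the oxygen of the carbonyl group on C1 stands on the same side of its bond to C1 as the double bond C1-C4.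

From here on, energies are given in electronic energy at B3LYP-D3(BJ)/def2-SVP in the gas phase and a barrier is counted from the complex of the two partners, unless something else is named. Bond orders are Wiberg bond orders in the IAO basis and charges are IAO charges.

I keep my eyes on C5 and C1, and on N3 and C4. 24% into the stretch of the path in which the bonds change, the electronic energy at B3LYP-D3(BJ)/def2-SVP in the gas phase stands at 2.4 kcal/mol above the complex of the two partners; C5-C1 is 2.64 Å long (bond order 0.12), N3-C4 is 2.20 Å long (0.27).

Where does the transition state lie? The transition state comes at 41% of the stretch of the path in which the bonds change.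

How high is the climb to it? For that saddle point the calculation has a 3.3 kcal/mol barrier in electronic energy above the complex of the two partners at B3LYP-D3(BJ)/def2-SVP in the gas phase. Beside it stands a 5.9 kcal/mol barrier in electronic energy above the complex of the two partners at ωB97M-V/def2-TZVP//B3LYP-D3(BJ)/def2-SVP in the gas phase.

How far have the two forming bonds come at that point? The two forming bonds have made 30% of their change in bond order at the transition state, on average: by that measure (under 40% early, over 60% late) it is early; where it lies on the way, in per cent of the stretch, is another measure.

The path runs in one stage.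

I turn again to C5 and C1, and to N3 and C4. 73% into the stretch of the path in which the bonds change, the electronic energy at B3LYP-D3(BJ)/def2-SVP in the gas phase stands at 7.5 kcal/mol below the complex of the two partners; C5-C1 is 2.10 Å long (bond order 0.56), N3-C4 is 1.65 Å long (0.82).

Next, from the point at 73% of that stretch the energy has 24.4 kcal/mol yet to fall to the minimum at the product end of the path. The calculation gives a reaction energy that comes to -31.9 kcal/mol in electronic energy between the minima at the two ends of the path at B3LYP-D3(BJ)/def2-SVP in the gas phase.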